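Which bonds have to be made and which broken in `Cl[C:2]1=[CH:8][CH2:3][C:9](=[O:4])[CH2:1]1>>[O+:4]#[C-:9].Cl[C:2]([CH:8]=[CH2:3])=[CH2:1]`? Two bonds break, C3-C9 and C1-C9, the single bonds that tie the carbonyl carbon C9 to its ring neighbours. No bond forms between atoms that stand apart in the reactant: every other connection in the products is already drawn in `O=C1CC=C(Cl)C1`.

What is that reactant, atom by atom? The ring has five members, in the order C1, C2, C8, C3, C9. C2 carries the chlorine and a double bond to C8, C1 and C3 are methylene carbons, and C9 carries O4 as a carbonyl group. C1 and C3 flank C9, and their other neighbours differ: C1 is joined to C2, which bears the chlorine, and C3 is joined to C8, which bears a hydrogen.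

What becomes of the four carbons left behind? They remain a chain, C1, C2, C8, C3, with the chlorine still on C2. C8-C2 drops to a single bond, C3-C8 rises to a double bond, and C2-C1 rises to a double bond. The chain is the diene `C=CC(=C)Cl`, with a methylene group at each end.

And the carbonyl group? C9 and O4 stay joined and leave as one unit, carbon monoxide, `[C-:9]#[O+:4]`. C9-O4 rises to a triple bond, and the structure as drawn places a formal negative charge on C9 and a formal positive charge on O4.

How does the bookkeeping close? Each of the two broken bonds is matched by a new bonding pair elsewhere: the chain gains a second double bond, and the carbonyl group gains a third bond. One molecule goes in, two come out, and neither product holds a ring.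

How high is the barrier between the ring and the two fragments?

No structure was relaxed in a solvent: each number there rests on single points at the gas-phase geometries and is set against the gas phase; energies are electronic, at B3LYP-D3(BJ)/def2-SVP, the barrier counted from the minimum at the reactant end of the path; 0.5 kcal/mol or less counts as about the same.

The calculation finds a barrier of 53.4 kcal/mol in the gas phase for this ring opening.

For acetonitrile, the conductor-like model raises the barrier by 1.9 kcal/mol; SMD raises it by 3.9 kcal/mol.

For toluene, the conductor-like model raises the barrier by 1.1 kcal/mol; SMD raises it by 3.2 kcal/mol.

Of the two solvents in the conductor-like model, acetonitrile gives the higher barrier, by 0.8 kcal/mol.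

By charge is meant the IAO charge.

The labelled atoms are C1, C2, C3, C8, C9 and O4, the ring atoms of the ketone and its oxygen as drawn: C3-C9 and C1-C9 break, C8-C2 drops to a single bond, C3-C8 and C2-C1 each rise to a double bond, and C9-O4 rises to a triple bond.

The labelled atoms bear 0.41 e less charge, whatever its sign, at the transition state than at the reactant end of the path.

Take 100 steps computed alike whose labelled atoms bear over 0.10 e less charge, signs aside, at the transition state: acetonitrile in the conductor-like model lowers the barrier in 31 of them, leaves it about the same in 35 and raises it in 34; this step is among the 34 with the higher barrier; in SMD acetonitrile raises this step's barrier.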